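The reactant `[nH:5]1[cH:6][cH:1][cH:8][c:4]1[CH3:9]` is a five-membered ring in which N5 carries H5 and sits between C6 and C4. C4 carries the methyl group, whose carbon is C9 and one of whose hydrogens is H9. The two hydrogens that matter therefore stand on atoms that are both bonded to C4. In the products `[CH:1]1=[CH:8][C:4](=[CH2:9])[N:5]=[CH:6]1` and `[H][H]` the N5-H5 bond breaks, the C9-H9 bond breaks and the H9-H5 bond forms. C9-C4 rises to a double bond outside the ring. The reacting atoms N5, C4, C9, H9 and H5 form a ring of five atoms at the transition state.

What would one anticipate from the drawings alone? The forecaster reasoned that the ring gives up its special stabilisation and that two strong bonds to hydrogen are exchanged for one. It reasoned that the barrier should lie above an unfavourable reaction energy, since eliminations of dihydrogen through a small cyclic array should carry an intrinsic cost of their own. The forecaster argued that both breaking bonds should be long at the transition state. It thought that H5 should leave with protic character and that H9 should leave with hydridic character. The forecaster judged the bond to carbon to be the softer one, so it expected that bond to be stretched further and to be the more advanced in bond order.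

Bond orders (Wiberg, IAO basis) and IAO charges are ours, at B3LYP-D3(BJ)/def2-SVP on the geometries of the data set of Grambow, Pattanaik and Green, as is any energy named at that level. The saddle point and the energies at ωB97X-D3/def2-TZVP are that set's own: enthalpies in the gas phase, each side as the set optimised it, the molecules of a side together as one complex. The set checked that the motion of the imaginary mode fits the bonds that change, and it reports no path followed down from the saddle point.

The geometry comes first. In the reactant the calculation gives C9-H9 at 1.09 Å in the reactant and N5-H5 at 1.00 Å. The saddle point shows lengths of 0.91 Å for H9-H5 and 1.67 Å for C9-H9 and 1.51 Å for N5-H5 at the transition state. On the bond to carbon: the forecast of 1.55 Å for C9-H9 is 0.12 Å shorter than the calculated value and counts as a hit. On the bond to nitrogen: the forecast of 1.40 Å for N5-H5 is 0.11 Å shorter than the calculated value and counts as a hit.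

How far has each bond come? On the shares of change: C9-H9 has made 65% of its change in bond order, and N5-H5 has made 65% of its change in bond order. On the two breaking bonds: the blind forecast that C9-H9 would be further along than N5-H5 at the transition state does not hold: at the transition state, N5-H5 and C9-H9 are about equally far along. For the new bond, H9-H5 has made 55% of its change in bond order at the transition state. On the position of the stationary point, the saddle point is late.

Do the two hydrogens differ in charge? For the hydrogen on nitrogen the calculation gives a charge of 0.27 e on H5 in the reactant and a charge of 0.13 e on H5 at the transition state. For the methyl hydrogen it gives a charge of 0.13 e on H9 in the reactant and a charge of -0.06 e on H9 at the transition state.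

How high is the barrier? The calculation gives a barrier of 97.5 kcal/mol above the reactant. On this height: the blind forecast of 85.0 kcal/mol for the barrier lies 12.5 kcal/mol under the calculated value. The two sides compare through a reaction energy that comes to 46.2 kcal/mol. For the way back the calculation gives a reverse barrier of 51.3 kcal/mol above the products' complex.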